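How do these two molecules end up in one ring, and how high is the climb?

Let us begin with the groups on the atoms that react, in `N[C:7](O)=[O:2].C[CH:5]=[C:3](O)O>>C[CH:5]1[O:2][C:7](N)(O)[C:3]1(O)O`. Read the labels slowly. On the left stand two molecules, and on the right stands one. C7 carries an amino group and a hydroxyl group, and it is doubly bonded to O2. C3 carries two hydroxyl groups and is doubly bonded to C5. C5 carries a methyl group and one hydrogen. In the drawn product, C7 is bonded to O2, to C3, to its nitrogen and to its hydroxyl oxygen. C3 keeps its two hydroxyl groups beside its bonds to C5 and C7. C5 keeps its methyl group and its hydrogen and is bonded to C3 and O2. The drawn product therefore holds a ring of four atoms: C5, O2, C7 and C3. Two bonds form, C3-C7 and C5-O2. C3-C5 drops to a single bond, and so does C7-O2.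

A reader with only the drawing has a few things to ask: how the new bonds change, where the saddle point sits along the way, and how tall the climb to it is. So let us ask what one would expect from the drawings alone.

The forecaster argued that a balanced motion of both new bonds would be electronically disfavored. It reasoned that one bond should lead the other. It mistakenly expected the two hydroxyl groups to make C3 the nucleophilic end of the alkene; as π donors, they in fact make the far carbon, C5, the nucleophilic end. The forecaster thought that C7 would stay the electrophilic partner even with its amino and hydroxyl groups. So, on its mistaken view of the alkene, C3 should push electron density onto C7, and the carbonyl bond should lengthen. Positive character would then build at C5, and negative character would sit on O2. O2 would then swing onto C5 to close the ring. The forecaster concluded that C3-C7 would change before C5-O2. It pictured a path in two stages through one saddle point. It judged that the transition state would be central. For the height, the forecaster reasoned that a strong carbonyl bond and the alkene bond would be given up for a four-membered ring, and that the two groups on C7 would deactivate the carbonyl. It guessed a figure for the barrier from these costs.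

Now let us walk along the calculated path, from the reactant end toward the product end. Two conventions come beforehand. Barriers are counted from the complex of the two partners; unless something else is named they are given in electronic energy, in the gas phase, at B3LYP-D3(BJ)/def2-SVP. By bond order is meant the Wiberg bond order in the IAO basis, by charge the IAO charge.

Take a point close to the start of the stretch in which the bonds change. Read there the two new contacts, C3-C7 and C5-O2, each with its bond order. 1% into the stretch of the path in which the bonds change, the electronic energy at B3LYP-D3(BJ)/def2-SVP in the gas phase stands at 51.8 kcal/mol above the complex of the two partners; C3-C7 is 2.21 Å long (bond order 0.07), C5-O2 is 2.17 Å long (0.02).

Where along this stretch does the saddle point sit? The transition state lies at 35% of the stretch of the path in which the bonds change. C3-C7 is further along than C5-O2 at the transition state.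

And how high does it stand? The climb to it comes out as a 75.6 kcal/mol barrier in electronic energy above the complex of the two partners at B3LYP-D3(BJ)/def2-SVP in the gas phase. Right beside that comes a 73.8 kcal/mol barrier in electronic energy above the complex of the two partners at ωB97M-V/def2-TZVP//B3LYP-D3(BJ)/def2-SVP in the gas phase. On the height, the blind forecast of 38.0 kcal/mol for the barrier in electronic energy above the complex of the two partners at B3LYP-D3(BJ)/def2-SVP in the gas phase lies 37.6 kcal/mol under the calculated value. As to its place on the stretch, the blind forecast that the transition state would be central does not hold: judged by how far the bond changes have come, the transition state is early.

Now the two bonds themselves: do they change in one motion or one after the other? C3-C7 reaches half of its change at 37% of the stretch of the path in which the bonds change, and C5-O2 reaches half of its change at 45% of that stretch. Regarding the sequence, the blind forecast that C3-C7 would change before C5-O2 along the path has the numbers leaning in its favor: they put C3-C7 ahead, though not by enough on every measure for a firm call. The forecast that the path would run in two stages does not hold: the path runs in one stage.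

Go on along the stretch and read the same two contacts once more. 76% into the stretch of the path in which the bonds change, the electronic energy at B3LYP-D3(BJ)/def2-SVP in the gas phase stands at 51.9 kcal/mol above the complex of the two partners; C3-C7 is 1.69 Å long (bond order 0.79), C5-O2 is 1.79 Å long (0.75). Mind that the point at 76% of that stretch is not the path's end: its energy stands 26.6 kcal/mol above the minimum at the product end of the path. The calculation finds a reaction energy in electronic energy between the minima at the two ends of the path at B3LYP-D3(BJ)/def2-SVP in the gas phase that comes to 25.3 kcal/mol.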